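`[CH:9]#[N+:4][S-:8].CC(=O)O[C:5]1=[CH:7]CCCC1>>CC(=O)O[C@:5]12CCCC[C@H:7]1[CH:9]=[N:4][S:8]2`

`[CH:9]#[N+:4][S-:8].CC(=O)[C:5]1=[CH:7]CCCC1>>CC(=O)[C@@:5]12CCCC[C@@H:7]1[CH:9]=[N:4][S:8]2`

Read from left to right, both reactions drawn here are of one class: each is a 1,3-dipolar cycloaddition of a nitrile sulfide to an alkene.

The single change between the two structures is the group on C5: the acetoxy member has an acetoxy group there, bound to C5 through its ester oxygen, and the acetyl member has an acetyl group, bound to C5 through its carbonyl carbon. The rest of the drawing is the same in both. One partner is the nitrile sulfide, a chain of three heavy atoms: C9 carries one hydrogen and a triple bond to N4, and N4, formally positive, is bound to S8, formally negative. The other partner is a cyclohexene with its double bond between C5 and C7, and C7 carries one hydrogen. Two bonds form, C9-C7 and S8-C5, and none breaks. C7-C5 drops to a single bond, and C9-N4 ends as a double bond. The changed group sits on C5, an atom that gains a bond, and it stays there in each product. Each product has two rings sharing one bond: the six-membered carbon ring and a new five-membered ring of three carbons, one nitrogen and one sulfur.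

No structure is optimised anew for the other kind of energy: geometries and harmonic frequencies are those of B3LYP-D3(BJ)/def2-SVP; at 1.0 kcal/mol or less a gap counts as too close to call; all barriers here come from one level, B3LYP-D3(BJ)/def2-SVP, in the gas phase; a barrier means, for both members, the height above the separated molecules; the free energies are for 298.15 K, each molecule taken as an ideal gas at 1 atm; at the saddle point the two molecules move as one: of two molecules' translation and rotation only one molecule's is left, and the free energy counts that loss where the electronic energy does not.

In electronic energy the calculation gives 6.0 kcal/mol for the acetoxy member and 3.9 kcal/mol for the acetyl member: the acetyl member has the lower one, by 2.1 kcal/mol.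

In free energy, the acetoxy member has a barrier of 18.8 kcal/mol and the acetyl member one of 16.5 kcal/mol, a gap of 2.3 kcal/mol with the acetyl member as the lower.

The barriers move by +12.8 kcal/mol for the acetoxy member and by +12.6 kcal/mol for the acetyl member between electronic energy and free energy; taken as the acetyl member's barrier less the acetoxy member's, the gap is -2.1 kcal/mol in electronic energy and -2.3 kcal/mol in free energy, a move of 0.2 kcal/mol.

For the 522 pairs counted in this class, which 364 reactions make up, the sizes of the moves have these medians: 13.0 kcal/mol for a barrier, 0.5 kcal/mol for a gap; for eight of ten gaps the move is 1.0 kcal/mol or less; of the 284 pairs whose gap is called in electronic energy, the order is kept in free energy by 229, turned round by 1 and too close to call for 54; the count holds this pair too.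

Should a further pair of this class come up, what the gap is in electronic energy serves as the estimate in free energy, and 1.0 kcal/mol is what eight of ten keep within; a barrier by itself moves by 13.0 kcal/mol in the median, at least twice as far as a gap (0.5 kcal/mol); the 1.0 kcal/mol comes from the spread of the gaps' moves and holds nothing of the error of the harmonic treatment.

The gap of this pair moves by 0.2 kcal/mol, which lies within the 1.0 kcal/mol of eight in ten; the order of the two holds, with the acetyl member the lower in electronic energy as in free energy.

How often such an estimate holds was counted on some computed cases of the class; for further cases it may hold less often.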